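At the reactant end of the path every bond still stands as drawn, and the whole change is written in `c1cncc(/[CH:2]=[CH:7]/[CH2:6][B:8]2OCCO2)c1>>c1cncc([C@@H:2]([CH:7]=[CH2:6])[B:8]2OCCO2)c1`. Read the left side atom by atom. A pyridine ring carries the chain through the ring carbon that is separated from the ring nitrogen by one other ring carbon. That ring carbon is bonded to C2, which holds one hydrogen and is double-bonded to C7. C7 also holds one hydrogen and is single-bonded to C6, a methylene carbon. The double bond is drawn trans, with the pyridine ring and C6 on opposite sides of it. C6 is bonded to B8, and B8 carries two oxygens, which are joined to each other by a two-carbon bridge. That makes the boron end a glycol boronic ester. The ester ring has five members: boron, two oxygens and two carbons.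

As drawn, from left to right, this step is a 1,3-borotropic shift of an allylboron compound.

Now follow the atoms from left to right. B8 has to end up on C2, at the other end of the three-carbon chain C2, C7, C6. B8-C2 forms as a new bond. B8-C6 breaks. C6-C7 rises to a double bond, and C7-C2 drops to a single bond. So one carbon-boron bond is made, one is lost, and the double bond ends up one position along the chain. The hydrogens all stay where they are: C2 and C7 each still hold one, and C6 still holds two. On the right, C6 is the methylene end of a vinyl group, and that vinyl group is attached through C7 to C2. C2 now carries four different groups: its hydrogen, the pyridine ring, the boronic ester and the vinyl group. It is drawn as a stereocentre with one configuration. B8 keeps both its oxygens, and the ester ring comes through the step as drawn. The pyridine ring is bonded to C2 at both ends of the path.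

How far a bond has come means the share that it has made of its change in Wiberg bond order between the path's two ends; energies are electronic, at B3LYP-D3(BJ)/def2-SVP, in the gas phase, counted from the minimum at the reactant end of the path. This step's barrier is 42.0 kcal/mol and its reaction energy +6.0 kcal/mol. The saddle point in numbers: B8-C2 1.83 Å (bond order 0.49) and B8-C6 1.92 Å (bond order 0.44). The 135 steps of its class, computed alike, have a median of 54% for how far the two forming and breaking bonds have come at the saddle point, and eight of ten lie between 49% and 59%; here it is 54% on the mean: this step lies inside that span. Of these steps the half with a reaction energy of +4.5 kcal/mol or under has its saddle points at a median of 52%, the other half at 54%: 2 points apart, the less uphill half the less far along, but step by step the tie is weak (a correlation of +0.49 between reaction energy and progress; under +0.50): in this class the two halves do not part clearly; this step is of the more uphill half. Three classes, computed alike and ordered by their median reaction energies, each with that median and, behind it, the median of how far the bonds have come at its saddle points: 169 steps of the kind a retro-Diels-Alder loss of carbon dioxide from the bicyclic adduct of a 2-pyrone and an alkyne: -53.1 kcal/mol, 39%; 470 steps of the kind a 1,3-dipolar cycloaddition of an azide to an alkene: -20.4 kcal/mol, 35%; this step's own class, 135 steps: +4.5 kcal/mol, 54%. On a next step of this step's class allow for 5 points to either side of the class's median: eight of ten or more of its steps lie within that.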